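On the drawing `COC(=O)[C@@:3]12[C@](C)(SC)C[C@@H:7]([CH:2]=[N:5]1)[N:9]=[N:8]2>>COC(=O)[C:3]1=[N:5][CH:2]=[CH:7]C[C@@]1(C)SC.[N:9]#[N:8]`, C3 carries the methyl ester group and has no hydrogen. Its other three bonds go to N5, to N8 and to a ring carbon that bears a methyl group and a methylthio group. C7 stands at the other end of the bicycle and carries one hydrogen. Its other three bonds go to C2, to N9 and to a methylene carbon, and that methylene carbon is joined to the carbon with the methyl and methylthio groups. So the sulfur sits one carbon away from C3, and the methylene group sits directly on C7. C2 carries one hydrogen and is double-bonded to N5. N8 and N9 carry no groups at all and are double-bonded to each other. Three bridges of two atoms each run between C3 and C7: N5 with C2, N8 with N9, and the two saturated carbons. Any two of these bridges, with C3 and C7, make a six-membered ring.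

As drawn, from left to right, this step is a retro-Diels-Alder loss of dinitrogen from the bicyclic adduct of an azine and an alkene.

Two bonds break in this step: C3-N8 and N9-C7. With both gone, N8 and N9 leave as a free molecule of dinitrogen. The N8-N9 bond, drawn double in the bicycle, is drawn triple in that molecule. What stays behind is one six-membered ring, made of C3, N5, C2, C7, the methylene carbon and the carbon with the methyl and methylthio groups. The double bonds in that ring are redrawn. C2-N5 drops to a single bond, C3-N5 rises to a double bond, and C7-C2 rises to a double bond. In the product, then, the ester group sits on C3, a carbon of the new carbon-nitrogen double bond. C7 keeps its hydrogen and its methylene neighbour and is now a carbon of the new carbon-carbon double bond. The carbon with the methyl and methylthio groups stays saturated and keeps both groups as drawn.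

Energies are electronic, at B3LYP-D3(BJ)/def2-SVP in the gas phase, counted from the minimum at the reactant end of the path; how far a bond has come means the share made of its change in Wiberg bond order between the path's two ends. This step's barrier is 5.4 kcal/mol and its reaction energy -39.0 kcal/mol. At the saddle point C3-N8 measures 1.81 Å (bond order 0.57) and N9-C7 measures 1.80 Å (bond order 0.60). 36%: so far, on the mean, the two breaking bonds have come at the saddle point; over 376 steps of the class, computed alike, the median is 39%, and the middle eight tenths run from 36% to 42%: this step lies at the lower edge of that span, within a point of its end. Of these steps the half with a reaction energy of -35.3 kcal/mol or under has its saddle points at a median of 38%, the other half at 39%: within a point of each other: in this class the two halves do not part; this step is of the more downhill half. Three classes, computed alike and ordered by their median reaction energies, each with that median and, behind it, the median of how far the bonds have come at its saddle points: this step's class, 376 steps: -35.3 kcal/mol, 39%; a 1,4-shift of a hydrogen from the syn alkyl group of a carbonyl oxide to its end oxygen, 54 steps: -17.3 kcal/mol, 44%; a 1,5-shift of an acyl group from oxygen to nitrogen, 35 steps: -6.4 kcal/mol, 37%. Eight of ten or more of the steps of this step's class keep within 3 points of its median; allow for as much on a next step of the class.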